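`O=CC1C[CH:4]1[C:3](=O)[OH:2]`

Which ring of atoms carries the change? At the saddle point the reacting atoms C4, C3, O2 and H2 form a ring of four atoms, in the step `O=CC1C[CH:4]1[C:3](=O)[OH:2]>>O=CC1C[CH2:4]1.O=[C:3]=[O:2]`. In this step, as in every member of its class, a carbon-hydrogen bond forms, a carbon-carbon bond breaks, a hydrogen-oxygen bond breaks and a carbon-oxygen single bond becomes a double bond; the members are steps that start from one molecule, all from two public data sets and recomputed here. For the class it counts which bonds change and which of them share an atom, nothing else in the molecule; no member has more than 10 non-hydrogen atoms.

What is the starting molecule? It is `O=CC1C[CH:4]1[C:3](=O)[OH:2]`, a cyclopropane that carries two groups on neighbouring ring carbons, a formyl group and a carboxylic acid group. The acid group stands on C4, a ring carbon that also bears one hydrogen. The carbon of that group is C3, which holds a carbonyl oxygen and the hydroxyl oxygen O2, and O2 bears H2.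

Which bonds change between these named atoms? The bonds C4-C3 and O2-H2 break. The new bond is C4-H2, which joins the ring carbon to the hydrogen of the acid group. C3-O2 rises to a double bond, beside the carbonyl oxygen that C3 already holds.

What comes out? Two molecules form: `O=CC1C[CH2:4]1`, cyclopropanecarbaldehyde, in which C4 now bears two hydrogens, the former H2 among them, and `O=[C:3]=[O:2]`, carbon dioxide, in which C3 bears two doubly bonded oxygens, O2 among them.

Both barriers count from the minimum at the reactant end of the path, at B3LYP-D3(BJ)/def2-SVP in the gas phase, with geometries and harmonic frequencies of that level; in this class one molecule passes through the saddle point. No vibration is ever at rest; what all of them keep at absolute zero is the zero-point energy, and its change enters the barrier. In electronic energy the barrier is 67.5 kcal/mol, with zero-point energy 62.6 kcal/mol: this step's correction comes to -4.9 kcal/mol. In the 191 steps counted for this class the median correction is -4.9 kcal/mol, four in five from -5.7 kcal/mol to -3.9 kcal/mol; this step's correction lies inside that range. On a further step of the class take 4.9 kcal/mol off the electronic barrier and keep a margin of 1.0 kcal/mol: that held in at least four of five counted steps. Here: 67.5 kcal/mol less 4.9 kcal/mol leaves 62.6 kcal/mol, against 62.6 kcal/mol computed: 0.0 kcal/mol apart, inside the margin.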